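The forecaster saw the structures, the bonds assigned to change, the level, the medium and the question, and it saw none of the calculation's numbers. The step is drawn as `COc1cccc([C:6](=O)[O:9]/[CH:4]=[CH:1]\[CH:5]=[N:2]\C)c1>>COc1cccc([C:6](=O)[N:2](C)/[CH:5]=[CH:1]\[CH:4]=[O:9])c1`. The step drawn here, read from left to right, is a 1,5-shift of an acyl group from oxygen to nitrogen.

C6 is the carbonyl carbon of an ester, and the aryl ring on C6 bears a methoxy group. The ester oxygen O9 sits on C4, which is double-bonded to C1. C1 is joined to C5, and C5 is double-bonded to N2, which bears a methyl group. A chain of three carbons thus links O9 to N2. As drawn, N2-C6 forms and O9-C6 breaks. C4-O9 and C5-C1 each rise to a double bond, while N2-C5 and C1-C4 each drop to a single bond. The product is an amide at N2 with an aldehyde at C4.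

The forecaster reasoned that N2 could reach C6 through a cyclic arrangement of the chain. The forecaster pictured a distorted tetrahedral arrangement at C6 with the nitrogen partly bound and the oxygen partly released. An imine nitrogen should be only moderately nucleophilic, and its approach should cost some distortion of the conjugated frame. The oxygen should leave easily, since conjugation into the forming aldehyde would stabilise it. The forecaster thought that the ring with its methoxy group would slightly raise the barrier to attack. The forecaster judged the chain to be well set up for the approach. The forecaster reasoned that the barrier would be shaped by these features together. The forecaster argued that a clearly downhill change would pull the transition state toward the reactant side, and that the need for a nearly tetrahedral C6 would keep it central. The forecaster concluded that the forming nitrogen-carbon distance would be a little shorter than the breaking carbon-oxygen distance.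

The calculation locates a saddle point with a single imaginary frequency of 292i cm-1. Along the path the bonds change in one stage. The height of that saddle point comes next. Energies are given in enthalpy at ωB97M-V/def2-TZVP//B3LYP-D3(BJ)/def2-SVP in the gas phase, unless something else is named, and a barrier is counted from the reactant at its lowest located minimum. The barrier in enthalpy above the reactant at its lowest located minimum in the gas phase, always with the saddle point and the minima on both sides as optimised at B3LYP-D3(BJ)/def2-SVP, comes to 11.8 kcal/mol at B3LYP-D3(BJ)/def2-SVP, 13.1 kcal/mol at M06-2X/def2-TZVP, 11.1 kcal/mol at PBE0-D3(BJ)/def2-TZVP, 11.9 kcal/mol at ωB97X-D/6-311+G(d,p) and 12.3 kcal/mol at ωB97M-V/def2-TZVP. The blind forecast of 27.0 kcal/mol for the barrier in enthalpy above the reactant at its lowest located minimum at ωB97M-V/def2-TZVP//B3LYP-D3(BJ)/def2-SVP in the gas phase came out 14.7 kcal/mol too high.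

The step as a whole comes with a reaction energy of -3.5 kcal/mol in enthalpy between the separate, relaxed molecules of the two sides at ωB97M-V/def2-TZVP//B3LYP-D3(BJ)/def2-SVP in the gas phase. Two continuum solvents enter next. Going from the gas phase to the SMD (solvation model based on density) continuum model of toluene at B3LYP-D3(BJ)/def2-SVP, in electronic energy, lowers the barrier, counted from the reactant at its lowest located minimum, by 1.9 kcal/mol. Going from the gas phase to the SMD (solvation model based on density) continuum model of acetonitrile at B3LYP-D3(BJ)/def2-SVP, in electronic energy, lowers the barrier, counted from the reactant at its lowest located minimum, by 3.4 kcal/mol.

The geometry of the exchange at C6 is the next question. The product end of the path carries N2-C6 at 1.43 Å at the product end of the path, and the saddle point carries N2-C6 at 1.83 Å at the transition state. The forecast of 1.70 Å for N2-C6 came out 0.13 Å too short, which counts as a hit. The oxygen side runs from O9-C6 at 1.38 Å at the reactant end of the path to O9-C6 at 1.54 Å at the transition state. The forecast of 1.80 Å for O9-C6 came out 0.26 Å too long. N2-C6 makes up 80% of the stretching of the two forming and breaking bonds in the imaginary mode, and O9-C6 makes up 20% of the stretching of the two forming and breaking bonds in the imaginary mode.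

The electronic description comes from the same structures. Charges are IAO charges and bond orders are Wiberg bond orders in the IAO basis, at B3LYP-D3(BJ)/def2-SVP. The saddle point has an N2-C6 bond order of 0.47 at the transition state and an O9-C6 bond order of 0.70. Along the chain stand an N2-C5 bond order of 1.66 and a C1-C4 bond order of 1.57. Next to them come a C5-C1 bond order of 1.22 and a C4-O9 bond order of 1.24.

The atoms of the exchange carry charges as well. The nitrogen appears as N2 with a charge of -0.26 e at the reactant end of the path and N2 with a charge of -0.17 e at the transition state. The carbonyl carbon appears as C6 with a charge of 0.53 e at the reactant end of the path and C6 with a charge of 0.50 e at the transition state. The departing oxygen appears as O9 with a charge of -0.32 e at the reactant end of the path and O9 with a charge of -0.34 e at the transition state.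

How far the exchange has come can be put in one measure for each bond. N2-C6 has made 45% of its change in bond order, and O9-C6 has made 29% of its change in bond order. The two forming and breaking bonds have made 37% of their change in bond order on average. On the position of the saddle point along the path, the blind forecast that the transition state would be central does not hold: the transition state is early.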